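`CC(C)(C)[C:1]1=[CH:3][CH2:2][CH2:7]1>>CC(C)(C)[C:1]([CH:3]=[CH2:2])=[CH2:7]`

`Br[C:1]1=[CH:3][CH2:2][CH2:7]1>>Br[C:1]([CH:3]=[CH2:2])=[CH2:7]`

Each of the two reactions drawn here, read from left to right, is an electrocyclic ring opening of a cyclobutene.

Same skeleton in both reactions: a four-membered carbon ring with one double bond and one substituent on a carbon of that double bond. The labels match too. Around the ring, C1 is double-bonded to C3, C3 is bonded to C2, C2 to C7, and C7 back to C1. The one bond that breaks is C2-C7, and no new bond forms between atoms that start apart. C2-C3 rises to a double bond, C1-C7 rises to a double bond, and C3-C1 drops to a single bond, all in the same step. The one thing changed is the group on C1: a tert-butyl group in the tert-butyl member, a bromine atom in the bromo member. C1 is bonded directly to C7, an end of the breaking bond. The group therefore sits next to that bond, on an atom whose two ring bonds both change order. Each member opens to an open-chain diene carrying its group on C1, with C2 and C7 as methylene ends.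

Both members' barriers are counted from the reactant at its lowest located minimum; electronic energy and the level B3LYP-D3(BJ)/def2-SVP apply to every barrier here; a gap is called only where it is larger than 1.0 kcal/mol; each structure is the one optimised in the gas phase, with the solvent model added by a single-point calculation.

In the gas phase the calculation gives 36.9 kcal/mol for the tert-butyl member and 35.5 kcal/mol for the bromo member: the bromo member has the lower barrier, by 1.4 kcal/mol.

The barriers in a conductor-like polarizable continuum model of toluene are 36.8 kcal/mol for the tert-butyl member and 35.3 kcal/mol for the bromo member; the bromo member's is the lower by 1.5 kcal/mol.

Going from the gas phase to the conductor-like model of toluene, the barrier of the tert-butyl member moves by -0.1 kcal/mol, that of the bromo member by -0.2 kcal/mol; the gap, the bromo member's barrier less the tert-butyl member's, goes from -1.4 kcal/mol to -1.5 kcal/mol: a move of 0.1 kcal/mol.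

For the 177 pairs counted in this class, which 120 reactions make up, the sizes of the moves have these medians: 0.1 kcal/mol for a barrier, 0.1 kcal/mol for a gap; for eight of ten gaps the move is 0.2 kcal/mol or less; the order that is called in the gas phase, in 110 pairs, stands in the conductor-like model of toluene in 108, is turned round in none and is too close to call in 2; this pair is among those counted.

Turning to a further pair of the class, carry the gap over from the gas phase to the conductor-like model of toluene unchanged and allow 0.2 kcal/mol, which covers eight cases of ten; a barrier's own median move, 0.1 kcal/mol, does not exceed a gap's 0.1 kcal/mol; how true the continuum model is lies outside these numbers.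

This pair's own move of the gap, 0.1 kcal/mol, lies within the 0.2 kcal/mol that covers eight cases of ten; the pair's order holds: the bromo member has the lower barrier in the gas phase and in the conductor-like model of toluene.

How often such an estimate holds was counted on some computed cases of the class; for further cases it may hold less often.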